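`C[C:5]#[N+:2][N-:7][C:6](c1cccc(C#N)c1)=[O:8]`

Which bonds have to be made and which broken among C5, N2, N7, C6 and O8? Take the reaction as drawn: `C[C:5]#[N+:2][N-:7][C:6](c1cccc(C#N)c1)=[O:8]>>C[c:5]1[n:2][n:7][c:6](-c2cccc(C#N)c2)[o:8]1`. The step drawn here, read from left to right, is a ring closure of an N-acyl nitrile imine to a 1,3,4-oxadiazole.

Go through the left side with me. What do you have there? One open chain, a single molecule with no second partner. At one end a methyl group sits on C5, and C5 is triply bonded to N2, which carries the formal plus charge. Next to N2 stands N7 with the formal minus charge. N7 is bonded to C6, and C6 carries a double bond to O8 and a benzene ring. Where is the cyano group? On that benzene ring, meta to the ring carbon attached to C6.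

Now, what has to be made? One new bond: C5-O8 forms, and it joins the carbon bearing the methyl group to the carbonyl oxygen at the other end of the chain. And what has to be broken? As drawn, nothing breaks outright; three bonds change their order instead. C5-N2 goes from a triple to a double bond. C6-O8 drops to a single bond. N7-C6 rises to a double bond. The methyl group, the benzene ring and the cyano group take no part in these changes.

What do you get? The product `C[c:5]1[n:2][n:7][c:6](-c2cccc(C#N)c2)[o:8]1` has a new five-membered ring of C5, N2, N7, C6 and O8, with both formal charges gone; O8 now links C5 and C6, C5 bears the methyl group and C6 the cyanophenyl group.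

The geometries come from B3LYP-D3(BJ)/def2-SVP; the barriers, electronic energies in the gas phase, count from the reactant at its lowest located minimum. At M06-2X/def2-TZVP this step's barrier is 8.5 kcal/mol, at ωB97M-V/def2-TZVP 5.3 kcal/mol: a move by -3.2 kcal/mol. In its class, 97 steps computed alike, the same change comes to -3.2 kcal/mol in the median and to between -3.4 kcal/mol and -3.1 kcal/mol in eight of ten: this step lies inside that span. A next step of this class computed alike: its barrier at M06-2X/def2-TZVP plus the class's median, give or take 0.2 kcal/mol, is what to expect at ωB97M-V/def2-TZVP: it held in eight of ten or more of these steps. For this step too the sum came within the allowance: 5.3 kcal/mol, 0.0 kcal/mol from its barrier at ωB97M-V/def2-TZVP; without the median added the miss is 3.2 kcal/mol; this step is itself among the 97 steps counted.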